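Let us start with what the forecaster could see, and what it could not. It was given the two structures, the bonds that change, the level and the medium. It had no energy, no distance and no bond order from the calculation, so you are in the same seat as you read the first part of this case.

Here is the step as drawn, with the labels you will need: `C[C@@:8]1([CH:1]=O)[CH:3]=[CH:2][CH:6]=[C:5]1Cl>>C[C:8]1=[CH:3][CH:2]=[CH:6][C@:5]1(Cl)[CH:1]=O`. What can you read off it? The ring has five carbons. In the reactant, C8 is a ring carbon with four carbon neighbours: the methyl carbon, the carbonyl carbon C1, and the ring atoms C3 and C5. C5 carries the chlorine and is double-bonded to C6, and the other ring double bond joins C3 and C2. C8 and C5 are ring neighbours, so the formyl group moves only to the next carbon. In the product, C5 holds both the chlorine and C1, while C8 keeps its methyl group and is double-bonded to C3. So C1-C5 forms and C1-C8 breaks. C2-C3 and C5-C6 drop to single bonds, and C8-C3 and C6-C2 rise to double bonds.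

As drawn, from left to right, this step is a [1,5]-sigmatropic shift of an acyl group around a cyclopentadiene ring.

What would somebody make of this from the drawing alone? The forecaster pictured C1 bridging C5 and C8 at the transition state. The forecaster reasoned that the electrophilic carbonyl carbon would be stabilised at the bridge far better than an alkyl carbon, so it expected the barrier to stay low. The forecaster thought that the methyl group on C8 would slightly stabilise that end of the ring. It judged that the chlorine on C5 should neither strongly help nor hinder the bridging. What about the shape of the saddle point? The forecaster reasoned that the effects of chlorine and methyl on the alkene carbons would roughly cancel, so it expected a central transition state with C1 nearly equidistant from C5 and C8. The forecaster argued that the chlorinated end would be slightly less willing to accept the group, so it expected C1-C5 to be a little the longer of the two.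

Now you can open the calculation. Energies are given in electronic energy at ωB97M-V/def2-TZVP//B3LYP-D3(BJ)/def2-SVP in the gas phase, unless something else is named, and a barrier is counted from the minimum at the reactant end of the path.

How high is the climb? The calculation gives a 17.0 kcal/mol barrier in electronic energy above the minimum at the reactant end of the path at ωB97M-V/def2-TZVP//B3LYP-D3(BJ)/def2-SVP in the gas phase. The blind forecast of 12.0 kcal/mol for the barrier in electronic energy above the minimum at the reactant end of the path at ωB97M-V/def2-TZVP//B3LYP-D3(BJ)/def2-SVP in the gas phase lies 5.0 kcal/mol under the calculated value. And the two ends of the path? Between them lies a 1.9 kcal/mol reaction energy in electronic energy between the minima at the two ends of the path at ωB97M-V/def2-TZVP//B3LYP-D3(BJ)/def2-SVP in the gas phase.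

Turn next to the bond being made. The optimised product has a C1-C5 distance of 1.55 Å at the product end of the path, and the saddle-point structure has a C1-C5 distance of 1.91 Å at the transition state. The forecast of 2.22 Å for C1-C5 is 0.31 Å longer than the calculated value.

What of the bond being lost? The path opens with a C1-C8 distance of 1.55 Å at the reactant end of the path, and it passes through a C1-C8 distance of 1.93 Å at the transition state. The forecast of 2.15 Å for C1-C8 is 0.22 Å longer than the calculated value. Set the two distances side by side: C1-C5 at the transition state, 1.91 Å, and C1-C8, 1.93 Å, are about the same.

Distances are one measure, and bond orders are another. The bond orders are of Wiberg's kind, in the IAO basis and the charges are IAO charges, at B3LYP-D3(BJ)/def2-SVP. For the two bonds at the migrating carbon, the calculation finds a C1-C5 bond order of 0.42 at the transition state and a C1-C8 bond order of 0.40. Around the ring stand a C8-C3 bond order of 1.30 and a C6-C2 bond order of 1.44. Beside them stand a C5-C6 bond order of 1.29 and a C2-C3 bond order of 1.42.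

How does the path get there? Along the path the bonds change in one stage. Now take each bond in turn: C1-C5 has covered 44% of the way to its product bond order at the transition state, and C1-C8 has covered 58% of the way to its product bond order. The two forming and breaking bonds have made 51% of their change in bond order on average. The blind forecast that the transition state would be central holds: the saddle point is central.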